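`C=CC[N+:5](=[CH2:8])[O-:1].CO/[CH:9]=[CH:7]/C`

Two bonds have to be made here, C8-C7 and O1-C9, and none has to be broken outright. The partners are `C=CC[N+:5](=[CH2:8])[O-:1]`, which carries an allyl group on N5, a methylene end at C8 and a negatively charged oxygen O1, and `CO/[CH:9]=[CH:7]/C`, whose double bond joins C9, the carbon with the methoxy group, to C7, the carbon with the methyl group. The product is `C=CC[N:5]1[CH2:8][C@@H:7](C)[C@H:9](OC)[O:1]1`.

Reading the drawings, C8 ends up attached to C7 and O1 to C9, so a ring closes that contains O1, N5, C8, C7 and C9. In the drawn structures C8-N5 drops to a single bond, and C7-C9 drops to a single bond as well. The formal charges on N5 and O1 are gone in the product. At the transition state the reacting atoms form a ring of five atoms, and the path followed here is the endo one.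

That leaves the questions a drawing cannot answer. How long are the two new bonds at given points of the path? Where on the path does the transition state lie? How high is the barrier? Do the bond changes come in one go, or is there a pause on the way?

Two conventions are needed for what comes next. For the bonds, by bond order is meant the Wiberg bond order in the IAO basis. For the energies, energies are given in electronic energy at B3LYP-D3(BJ)/def2-SVP in the gas phase, unless something else is named, and a barrier is counted from the complex of the two partners.

Start near the reactant end and look at the two gaps, the one between the methylene carbon and the methyl-bearing carbon, and the one between the oxygen and the methoxy-bearing carbon. In the calculation, 27% into the stretch of the path in which the bonds change, the electronic energy at B3LYP-D3(BJ)/def2-SVP in the gas phase stands at 12.5 kcal/mol above the complex of the two partners; C8-C7 is 2.29 Å long (bond order 0.24), O1-C9 is 2.36 Å long (0.17).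

Where is the top of the hill? According to the computed path, the transition state comes at 38% of the stretch of the path in which the bonds change. In terms of the bonds, judged by how far the bond changes have come, the transition state is early.

How high is that top? The path's own level gives a barrier of 13.8 kcal/mol in electronic energy above the complex of the two partners at B3LYP-D3(BJ)/def2-SVP in the gas phase. A second energy evaluation on the same geometries gives a barrier of 17.0 kcal/mol in electronic energy above the complex of the two partners at ωB97M-V/def2-TZVP//B3LYP-D3(BJ)/def2-SVP in the gas phase.

Next, each new bond can be asked where it passes its own midpoint. For the carbon-carbon bond, C8-C7 reaches half of its change at 43% of the stretch of the path in which the bonds change. For the carbon-oxygen bond, O1-C9 reaches half of its change at 59% of that stretch.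

Is there any pause between them, an intermediate or a plateau? On that point, along the path the bonds change in one stage.

What remains is the product end, where the thing to look at is the closed ring and its two new bonds. There, 98% into the stretch of the path in which the bonds change, the electronic energy at B3LYP-D3(BJ)/def2-SVP in the gas phase stands at 22.2 kcal/mol below the complex of the two partners; C8-C7 is 1.55 Å long (bond order 0.96), O1-C9 is 1.53 Å long (0.87). Endo and exo go by the alkene's methyl group here, and not by its ether group.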